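`C[C:2](C)=[O+:7][O-:3].COC(=O)CC[OH:1]`

Two methyl groups sit on C2 of the carbonyl oxide `C[C:2](C)=[O+:7][O-:3]`, and C2 is drawn with a double bond to O7, which bears a formal positive charge and is joined to O3, which bears a formal negative charge. The partner `COC(=O)CC[OH:1]` is an alcohol: O1 bears H1 and a methylene group, and a second methylene group links that carbon to the carbonyl carbon of a methyl ester. The product side holds one molecule, `COC(=O)CC[O:1][C:2](C)(C)[O:7][OH:3]`. The step drawn here, read from left to right, is an addition of the O-H bond of a single water or alcohol molecule across a carbonyl oxide, computed in the gas phase. On the product side C2-O1 is a new bond, joining the carbon of the carbonyl oxide to the alcohol oxygen. O3-H1 is a new bond as well, and O1-H1 is gone: H1 passes from O1 to O3. C2-O7 drops to a single bond. C2 now bears four single bonds, to two methyl carbons, O1 and O7. O7 and O3 carry no formal charge in the product. The chain from C2 through O7 and O3 ends in H1, a hydroperoxy group, and O1 links C2 to the chain that bears the ester, an ether link at the same carbon. Reaction energies are differences between the separate, relaxed molecules of the two sides; the geometries come from B3LYP-D3(BJ)/def2-SVP and stay the same at both levels; all energies are electronic energies in the gas phase. For this step the calculation gives a reaction energy of -43.8 kcal/mol at B3LYP-D3(BJ)/def2-SVP and of -34.7 kcal/mol at B3LYP-D3(BJ)/def2-TZVP: a shift of +9.1 kcal/mol. Within the class, over 95 counted steps, shifts run from +6.6 kcal/mol to +10.3 kcal/mol in eight cases of ten, with a median of +8.8 kcal/mol; this step, one of those counted, lies inside that span. For a further step of this class, the reaction energy at B3LYP-D3(BJ)/def2-TZVP is estimated as the one at B3LYP-D3(BJ)/def2-SVP plus 8.8 kcal/mol, with a margin of 2.2 kcal/mol (how far that span reaches from its median); the margin is on the shift between the two levels alone, not on how accurate either level is. For this step the rule yields -43.8 kcal/mol plus 8.8 kcal/mol, that is -35.0 kcal/mol; at B3LYP-D3(BJ)/def2-TZVP the calculation gives -34.7 kcal/mol, a gap of 0.3 kcal/mol, inside the margin.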